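The question: when `C#[N+][S-]` adds across the ring double bond of `C1=C(c2ncco2)CCC1`, which two orientations are open, and how high is the barrier of each?

The structures as drawn settle the fork. In the three-atom reactant `[CH:8]#[N+:3][S-:7]`, the two ends are C8, which carries one hydrogen, and S7, which carries the formal negative charge; N3 stands between them with the formal positive charge. In the other reactant, `c1coc([C:1]2=[CH:4]CCC2)n1`, the double bond joins C1 and C4, and both atoms belong to the cyclopentene ring. C1 carries the oxazole ring, attached through the oxazole carbon that lies between oxygen and nitrogen, and it has no hydrogen. C4 carries one hydrogen and a ring methylene group. Either end of the three-atom reactant can meet either alkene carbon, so there are two orientations.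

On path 1, `[CH:8]#[N+:3][S-:7].c1coc([C:1]2=[CH:4]CCC2)n1>>c1coc([C@:1]23CCC[C@H:4]2[CH:8]=[N:3][S:7]3)n1`, C8-C4 forms and S7-C1 forms. Sulfur then stands on the carbon with the oxazole ring, as in `C1=NS[C@@]2(c3ncco3)CCC[C@@H]12`. On path 2, `[CH:8]#[N+:3][S-:7].c1coc([C:1]2=[CH:4]CCC2)n1>>c1coc([C@@:1]23CCC[C@@H:4]2[S:7][N:3]=[CH:8]3)n1`, C8-C1 forms and S7-C4 forms. Here C8 stands on the carbon with the oxazole ring, as in `[CH:8]1=[N:3][S:7][C@H:4]2CCC[C@@:1]12c1ncco1`. On each path C8-N3 drops to a double bond and C1-C4 drops to a single bond.

By bond order is meant the Wiberg bond order in the IAO basis, by charge the IAO charge, at B3LYP-D3(BJ)/def2-SVP. How far have the new bonds come when each path reaches its saddle point, and how high is each barrier?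

Path 1 comes to 2.18 Å for C8-C4 and 3.07 Å for S7-C1 at the transition state of path 1. Along path 2, the optimised structure has 2.22 Å for C8-C1 and 2.73 Å for S7-C4 at the transition state of path 2. In the calculation, the transition state is early in both paths.

Now the heights. Unless something else is named, an energy here is an electronic energy at ωB97M-V/def2-TZVP on geometries from B3LYP-D3(BJ)/def2-SVP in the gas phase, and a barrier is counted from the separated molecules. From path 1 to path 2 the barrier in electronic energy above the separated molecules at ωB97M-V/def2-TZVP//B3LYP-D3(BJ)/def2-SVP in the gas phase goes down by 1.1 kcal/mol, from 8.4 kcal/mol to 7.3 kcal/mol. At ωB97M-V/def2-TZVP, path 2 is favoured over path 1, of the paths computed. Only a minority of the levels tried name the same path.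

What sets the two saddle points apart? One question concerns the balance between the new bonds on path 2, and there at the transition state of path 2, S7-C4 and C8-C1 are about equally far along. The next question concerns the charges, atom by atom. For sulfur, the charge on S7 at the transition state of path 1, -0.01 e, is more negative than that at the transition state of path 2, 0.02 e. For the carbon of the three-atom reactant, path 1 has C8 with a charge of -0.05 e at the transition state of path 1, and path 2 has C8 with a charge of -0.03 e at the transition state of path 2. The two carbons of the alkene come next. Path 1 has C4 with a charge of -0.15 e at the transition state of path 1 and C1 with a charge of 0.00 e. Path 2 has C4 with a charge of -0.11 e at the transition state of path 2 and C1 with a charge of -0.05 e.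

How do the two products compare? The reaction energy in electronic energy between the separate, relaxed molecules of the two sides at ωB97M-V/def2-TZVP//B3LYP-D3(BJ)/def2-SVP in the gas phase on path 1, -51.4 kcal/mol, and that on path 2, -50.9 kcal/mol, are about the same.

What remains is the level used for the geometries, and how the two barriers stand there. The barrier in electronic energy above the separated molecules at B3LYP-D3(BJ)/def2-SVP in the gas phase on path 2, 3.6 kcal/mol, is higher than that on path 1, 2.3 kcal/mol.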